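As this ring gives up its nitrogen, does one carbon-nitrogen bond let go ahead of the other? Here is the step as drawn: `CO[C:5]1=[C:9](OC(C)C)[CH2:8][N:1]=[N:3][CH2:6]1>>CO[C:5]([C:9](OC(C)C)=[CH2:8])=[CH2:6].[N:1]#[N:3]`. As drawn, from left to right, this step is a retro-Diels-Alder loss of dinitrogen from a 3,6-dihydropyridazine to a diene.

Let us read the structure on the board. The reactant is a six-membered ring. Walking round it, we meet C5, C9, C8, N1, N3 and C6. C5 carries a methoxy group, C9 carries an isopropoxy group, and the two share the ring's carbon-carbon double bond. C8 and C6 are methylene carbons, each bonded to one atom of the nitrogen-nitrogen double bond. Two bonds break: C8-N1 and C6-N3. C8-C9 rises to a double bond, and so does C5-C6, while C9-C5 drops to a single bond. N1 and N3 leave as dinitrogen, joined by a triple bond.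

The two ends of the ring differ. C8 stands next to the carbon with the isopropoxy group, and C6 stands next to the carbon with the methoxy group. Does that difference show up in the two breaking bonds? And where between reactant and product does the transition state lie?

We start with lengths. The ring has C8-N1 measuring 1.50 Å at the reactant end of the path and C6-N3 measuring 1.49 Å. Next comes the structure with a single imaginary frequency of 542i cm-1, and it has C8-N1 at 1.84 Å and C6-N3 at 1.83 Å at the transition state. What does the motion in that mode look like? Of the stretching of the two breaking bonds in the imaginary mode, C8-N1 makes up 50%. Along the path C8-N1 and C6-N3 change together, and along the path the bonds change in one stage.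

Now we need a measure of bonding, and here bond orders are Wiberg bond orders in the IAO basis and charges are IAO charges, at B3LYP-D3(BJ)/def2-SVP. The optimised structure has a C8-N1 bond order of 0.59 at the transition state and a C6-N3 bond order of 0.60. The two breaking bonds have made 39% of their change in bond order on average, and at the transition state, C8-N1 and C6-N3 are about equally far along. This is an early transition state. What about the bonds that remain in the two fragments? We find a C8-C9 bond order of 1.25 at the transition state and a C5-C6 bond order of 1.24, alongside a C9-C5 bond order of 1.44 and an N3-N1 bond order of 2.34.

Does charge gather on carbon or on nitrogen as C8-N1 stretches? The ring holds C8 with a charge of -0.20 e at the reactant end of the path and N1 with a charge of -0.10 e. The same two atoms then show C8 with a charge of -0.25 e at the transition state and N1 with a charge of -0.07 e.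

That leaves the energy, so let us fix our terms: unless something else is named, barriers are counted from the minimum at the reactant end of the path and given in electronic energy, in the gas phase, at ωB97M-V/def2-TZVP//B3LYP-D3(BJ)/def2-SVP. How high is the climb? The calculation gives a 14.1 kcal/mol barrier in electronic energy above the minimum at the reactant end of the path at ωB97M-V/def2-TZVP//B3LYP-D3(BJ)/def2-SVP in the gas phase. And where does the step end? It ends with a -41.2 kcal/mol reaction energy in electronic energy between the minima at the two ends of the path at ωB97M-V/def2-TZVP//B3LYP-D3(BJ)/def2-SVP in the gas phase.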